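`CC(C)C/[CH:9]=[CH:8]/[CH2:7][SiH:3](C)C>>CC(C)C[C@H:9]([CH:8]=[CH2:7])[SiH:3](C)C`

`C[SiH:3](C)[CH2:7]/[CH:8]=[CH:9]/c1ccc(Cl)cc1>>C[SiH:3](C)[C@@H:9](c1ccc(Cl)cc1)[CH:8]=[CH2:7]`

Read from left to right, both reactions drawn here are of one class: each is a 1,3-silyl shift of an allylsilane.

One thing differs between the two drawings: the group on C9, an isobutyl group in the isobutyl member and a 4-chlorophenyl group in the 4-chlorophenyl member. The rest of the two reactants is shared. Each is an open-chain allylsilane: a dimethylsilyl group, whose silicon Si3 carries two methyl groups and one hydrogen, sits on the methylene carbon C7; C7 is bonded to C8, and C8 is double-bonded to C9, the alkene drawn trans. In the isobutyl member, C9 carries the methylene end of the isobutyl group, whose branch point lies one carbon out. In the 4-chlorophenyl member, C9 is bonded straight to a carbon of a benzene ring, with chlorine para to that carbon. Note for later: the changed group sits directly on a reacting atom, the carbon that receives silicon. In both members, Si3-C9 forms and Si3-C7 breaks. C7-C8 rises to a double bond, and C8-C9 drops to a single bond. Each product has a terminal vinyl group, made of C8 and C7, on C9. C9 is now a stereocentre bearing hydrogen, the dimethylsilyl group, the vinyl group and the member's own group, with the configuration as drawn.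

A gap is called only where it is larger than 1.0 kcal/mol; a barrier means, for both members, the height above the reactant at its lowest located minimum; the barriers are given in electronic energy, in the gas phase; the energies at both levels rest on the geometries optimised at B3LYP-D3(BJ)/def2-SVP.

At M06-2X/def2-TZVP, the isobutyl member has a barrier of 47.7 kcal/mol and the 4-chlorophenyl member one of 46.2 kcal/mol; the 4-chlorophenyl member's is the lower by 1.5 kcal/mol.

The barriers at ωB97M-V/def2-TZVP are 48.9 kcal/mol for the isobutyl member and 47.8 kcal/mol for the 4-chlorophenyl member; between the two lies a gap of 1.1 kcal/mol, the 4-chlorophenyl member being the lower.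

The isobutyl member's barrier moves by +1.2 kcal/mol from M06-2X/def2-TZVP to ωB97M-V/def2-TZVP, the 4-chlorophenyl member's by +1.6 kcal/mol; the 4-chlorophenyl member's barrier less the isobutyl member's makes a gap of -1.5 kcal/mol before the change and of -1.1 kcal/mol after, a move of 0.4 kcal/mol.

For the 245 pairs counted in this class, which 186 reactions make up, a single barrier moves by a median of 1.4 kcal/mol, the gap of a pair by a median of 0.2 kcal/mol, signs left aside; eight of ten gaps stay within 0.6 kcal/mol; counted over the 153 pairs whose gap is called at M06-2X/def2-TZVP: the same order at ωB97M-V/def2-TZVP in 140, the other order in none, too close to call in 13; the count takes in this pair too.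

As for a further pair of this class, the estimate of the gap at ωB97M-V/def2-TZVP is the gap at M06-2X/def2-TZVP, to within 0.6 kcal/mol in eight cases of ten; a single barrier is another matter: its median move, 1.4 kcal/mol, is at least twice the gap's, 0.2 kcal/mol; these numbers are on the change of level alone, not on how true either level is.

Here the gap moves by 0.4 kcal/mol, which is within the allowance of 0.6 kcal/mol; the order of the two holds, with the 4-chlorophenyl member the lower at M06-2X/def2-TZVP as at ωB97M-V/def2-TZVP.

How often such an estimate holds was counted on some computed cases of the class; for further cases it may hold less often.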